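Start at the reactant end of the path, where every atom is bonded as on the left of this reaction: `Fc1ccc([C:3]#[N+:4][CH2-:1])cc1.NC(=O)[CH:7]=[CH2:8]>>NC(=O)[C@@H:7]1[C:3](c2ccc(F)cc2)=[N:4][CH2:1][CH2:8]1`. The step drawn here, read from left to right, is a 1,3-dipolar cycloaddition of a nitrile ylide to an alkene.

One partner, `[CH2-:1][N+:4]#[C:3]c1ccc(F)cc1`, has C3, N4 and C1 in a row. C3 carries the fluorophenyl ring and is bonded only to that ring and to N4. N4 bears the formal positive charge. C1 is a methylene end with the formal negative charge. The other partner, `[CH2:8]=[CH:7]C(N)=O`, is built round the double bond C7-C8. C7 carries the amide group and one hydrogen, and C8 is a plain methylene end.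

Now the bookkeeping a synthetic chemist does with a pencil. Two bonds form, C3-C7 and C1-C8, so each end of the row C3, N4, C1 finds one end of C7-C8. C7-C8 drops to a single bond. The product, `NC(=O)[C@H:7]1[CH2:8][CH2:1][N:4]=[C:3]1c1ccc(F)cc1`, has a five-membered ring. Walking round that ring one meets C7, C3, N4, C1 and C8. C3 keeps the fluorophenyl ring and is doubly bonded to N4 in the product, and C7 keeps the amide group. The transition state has the s-cis shape: the non-reacting carbonyl group on C7 has its oxygen on the same side of its bond to C7 as the double bond C7-C8.

For someone who makes rings, three things are open: where the top of the climb sits, how high it stands, and what the step is worth in energy. The level is B3LYP-D3(BJ)/def2-SVP in the gas phase and the energies are given in electronic energy, unless something else is named; a barrier is counted from the complex of the two partners. The bond orders are of Wiberg's kind, in the IAO basis.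

The two bonds to watch on the way up are C3-C7 and C1-C8. 25% into the stretch of the path in which the bonds change, the electronic energy at B3LYP-D3(BJ)/def2-SVP in the gas phase stands at 5.8 kcal/mol above the complex of the two partners; C3-C7 is 2.63 Å long (bond order 0.10), C1-C8 is 2.59 Å long (0.16).

Where does the transition state lie? The transition state lies at 35% of the stretch of the path in which the bonds change. How far have the bond changes come there? Judged by how far the bond changes have come at the transition state, 21% on average (under 40% early, over 60% late), the transition state is early; the per cent of the stretch says where it lies on the way, which is another measure. How high does it stand? The climb comes out as a 6.4 kcal/mol barrier in electronic energy above the complex of the two partners at B3LYP-D3(BJ)/def2-SVP in the gas phase. The same structure carries an 8.7 kcal/mol barrier in electronic energy above the complex of the two partners at ωB97M-V/def2-TZVP//B3LYP-D3(BJ)/def2-SVP in the gas phase. Along the path the bonds change in one stage.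

Beyond the saddle point the bonds to read are again C3-C7 and C1-C8. 51% into the stretch of the path in which the bonds change, the electronic energy at B3LYP-D3(BJ)/def2-SVP in the gas phase stands at 2.9 kcal/mol above the complex of the two partners; C3-C7 is 2.39 Å long (bond order 0.31), C1-C8 is 2.14 Å long (0.52). At 51% of that stretch the path is not yet at its end: the energy there lies 65.1 kcal/mol above the minimum at the product end of the path. The calculation gives a reaction energy in electronic energy between the minima at the two ends of the path at B3LYP-D3(BJ)/def2-SVP in the gas phase that comes to -62.2 kcal/mol. With the geometries unchanged, a better level, ωB97M-V/def2-TZVP, gives this step a reaction energy of -69.4 kcal/mol.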